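Look at what sits on the reacting atoms in `C[OH:1].[H]/N=[C:5](/C)[CH2:3]ON>>NO[CH3:3].[H]/N=[C:5](/C)[O:1]C`. On the left stands methanol, whose oxygen O1 carries a methyl group and the hydrogen H1. Beside it stands an open-chain imine: C5 carries a methyl group and a doubly bonded nitrogen with its own hydrogen, and it is joined to the methylene carbon C3, whose other neighbour is the oxygen of an aminooxy group. A carbon-hydrogen bond forms, a carbon-oxygen bond forms, a carbon-carbon bond breaks and a hydrogen-oxygen bond breaks: this pattern the step shares with the other members of its class, steps that start from two molecules, all from a public data set, all recomputed at one level. The class takes in which changing bonds share an atom and leaves out all else in a structure; in size the members go up to 10 non-hydrogen atoms.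

On the methanol side, O1-H1 breaks. On the imine side, C5-C3 breaks, and the chain is cut between the imine carbon and the methylene carbon. On the methylene carbon, C3-H1 forms. On the imine carbon, C5-O1 forms. At the saddle point the reacting atoms O1, H1, C3 and C5 form a ring of four atoms. The products are two new molecules. In `[CH3:3]ON`, C3 bears three hydrogens and is now a methyl group on the oxygen of the aminooxy group. In `[H]/N=[C:5](/C)[O:1]C`, C5 bears a methoxy group through O1, beside its methyl group and its imine nitrogen.

The two barriers told here count from the separated molecules; in this class two molecules meet at the saddle point; all at B3LYP-D3(BJ)/def2-SVP in the gas phase, the geometries and harmonic frequencies too. No vibration is ever at rest; what all of them keep at absolute zero is the zero-point energy, and its change enters the barrier. This step's barrier: 70.2 kcal/mol in electronic energy, 65.8 kcal/mol with zero-point energy; the correction is -4.4 kcal/mol. Four in five of 66 counted steps of the class show a correction from -4.1 kcal/mol to -1.3 kcal/mol, median -3.2 kcal/mol; this step's correction lies under that range. A margin of 1.9 kcal/mol around the electronic barrier less 3.2 kcal/mol took in at least four in five of these steps: keep it for a further step. On this step the rule predicts 67.0 kcal/mol, the calculation finds 65.8 kcal/mol, 1.2 kcal/mol away, inside the margin; the margin is the greater distance from the median to an end of the range, so a step past the end nearer the median may still fall inside it. B3LYP-D3(BJ)/def2-SVP puts this step's electronic barrier too low: on the same geometries ωB97M-V/def2-TZVP gives 80.5 kcal/mol.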